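On seeing the two structures, the forecaster thought of a ring being unzipped with nothing given back in return. The starting material `C=[C:5]1[CH:9]=[N:1][CH:8]=[CH:3]1` is a five-membered ring. It carries a methylene group outside the ring on C5, and the ring holds a double bond between C9 and N1 and another between C8 and C3. The open chain `C=[C:5]=[CH:3][CH:8]=[N+:1]=[CH-:9]` is drawn with C5 in the middle of two cumulated double bonds, a positive nitrogen N1 and a negative end carbon C9. One bond goes in this step: C5-C9 breaks, and no new bond takes its place.

The forecaster reasoned that cutting a carbon-carbon single bond without any bond made in exchange would be costly. It reasoned that the open chain would give back only a small part of that cost, since the separated charges and the cumulated double bonds should both cost energy. The methylene group on C5 was thought to help the new double bond at C5 along, and the positive nitrogen was expected to steady the negative end at C9 only in part. From a product pictured as lying high above the ring, the forecaster inferred a very large barrier. It reasoned that the transition state should look like the open chain, with C5 and C9 pulled apart beyond a stretched single bond and the ring almost open.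

Now to the geometry that the calculation delivers. The reacting atoms form a ring of five atoms at the saddle point, which carries a single imaginary frequency of 404i cm-1. The optimised ring starts with a C5-C9 distance of 1.48 Å at the reactant end of the path. At the top of the path the structure has a C5-C9 distance of 2.44 Å at the transition state. The forecast of 2.30 Å for C5-C9 came out 0.14 Å too short, which counts as a hit.

How far along is the chain at that point? A note on the terms: charges are IAO charges and bond orders are Wiberg bond orders in the IAO basis. The breaking contact is down to C5-C9 with a bond order of 0.26 at the transition state, and C5-C9 has covered 81% of the way to its product bond order. Around what remains of the ring, the computed values are C9-N1 with a bond order of 1.96, C5-C3 with a bond order of 1.66 and C8-N1 with a bond order of 1.46. The former ring double bond appears as C8-C3 with a bond order of 1.23. As for the course of events, along the path the bonds change in one stage. On where the saddle point lies, the blind forecast that the transition state would be late holds: the saddle point is late.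

That leaves the energies. For these, energies are given in electronic energy at B3LYP-D3(BJ)/def2-SVP in the gas phase, unless something else is named, and a barrier is counted from the minimum at the reactant end of the path. The open chain is reached with a reaction energy in electronic energy between the minima at the two ends of the path at B3LYP-D3(BJ)/def2-SVP in the gas phase that comes to 55.2 kcal/mol. Two further functionals were tried on the same geometries, one giving a barrier of 69.1 kcal/mol in electronic energy above the minimum at the reactant end of the path at M06-2X/def2-TZVP//B3LYP-D3(BJ)/def2-SVP in the gas phase. The other yields a barrier of 70.1 kcal/mol in electronic energy above the minimum at the reactant end of the path at ωB97M-V/def2-TZVP//B3LYP-D3(BJ)/def2-SVP in the gas phase. The ring opening itself has a barrier of 65.1 kcal/mol in electronic energy above the minimum at the reactant end of the path at B3LYP-D3(BJ)/def2-SVP in the gas phase. The blind forecast of 58.0 kcal/mol for the barrier in electronic energy above the minimum at the reactant end of the path at B3LYP-D3(BJ)/def2-SVP in the gas phase came out 7.1 kcal/mol too low.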